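I start with what is drawn. One molecule is `[CH:2]#[N+:7][O-:6]`: C2 carries one hydrogen, N7 bears the formal positive charge, O6 the formal negative one. The three atoms stand in a row, C2 at one end, O6 at the other. The second molecule is `O=C(C1CC1)[CH:1]=[CH2:5]`. C1 sits next to the carbonyl carbon, and that carbonyl carries a cyclopropyl ring on its far side. C5 is the methylene end of the alkene.

Now the product, `O=C(C1CC1)[C@@H:1]1[CH:2]=[N:7][O:6][CH2:5]1`. I trace its new ring: C1, C2, N7, O6, C5, then back to C1. So two bonds form. C2-C1 is a new bond. O6-C5 is a new bond as well. The ketone group hangs on C1, next to C2. C2-N7, drawn triple, drops to a double bond. C1-C5, drawn double, drops to a single bond. The cyclopropyl ring and the carbonyl group stay as they were.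

At the saddle point the reacting atoms form a ring of five atoms, and the ketone's carbonyl group is s-trans to the reacting C1-C5 double bond. The saddle point and the minima on both sides were optimised at B3LYP-D3(BJ)/def2-SVP. The other two levels are single points on those geometries.

What do I want to know? How high is the barrier at the geometry's own level? What does each of the other levels do to that number? I leave both open until the numbers arrive.

I fix the convention now: barriers are counted from the separated molecules; unless something else is named they are given in electronic energy, in the gas phase, at B3LYP-D3(BJ)/def2-SVP.

Shifts come before absolute values. I take the level that keeps the basis set, then the one that changes it too. Set against B3LYP-D3(BJ)/def2-SVP, PBE0-D3(BJ)/def2-SVP//B3LYP-D3(BJ)/def2-SVP moves the barrier, counted from the separated molecules, by 0.2 kcal/mol, which counts as about the same, both in electronic energy in the gas phase. Next level. Set against B3LYP-D3(BJ)/def2-SVP, M06-2X/def2-TZVP//B3LYP-D3(BJ)/def2-SVP raises the barrier, counted from the separated molecules, by 5.7 kcal/mol, both in electronic energy in the gas phase.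

Now the barriers themselves, in that order. For the geometry's own level I note an 8.3 kcal/mol barrier in electronic energy above the separated molecules at B3LYP-D3(BJ)/def2-SVP in the gas phase. The first single point yields an 8.1 kcal/mol barrier in electronic energy above the separated molecules at PBE0-D3(BJ)/def2-SVP//B3LYP-D3(BJ)/def2-SVP in the gas phase. The second single point comes out as a 14.0 kcal/mol barrier in electronic energy above the separated molecules at M06-2X/def2-TZVP//B3LYP-D3(BJ)/def2-SVP in the gas phase.

The reaction energies get their own paragraph. The ring closure comes with a -40.6 kcal/mol reaction energy in electronic energy between the separate, relaxed molecules of the two sides at B3LYP-D3(BJ)/def2-SVP in the gas phase. Then I write down a -47.7 kcal/mol reaction energy in electronic energy between the separate, relaxed molecules of the two sides at PBE0-D3(BJ)/def2-SVP//B3LYP-D3(BJ)/def2-SVP in the gas phase. The remaining entry is a -44.2 kcal/mol reaction energy in electronic energy between the separate, relaxed molecules of the two sides at M06-2X/def2-TZVP//B3LYP-D3(BJ)/def2-SVP in the gas phase.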